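Two ethyl groups sit on the sulfur of `CCS(CC)=NS(=O)(=O)c1ccco1`, and the nitrogen double-bonded to that sulfur carries a sulfonyl group. With the reacting atoms labelled, the reaction is `CC[S:2]([CH2:3][CH3:8])=[N:9]S(=O)(=O)c1ccco1>>[CH2:8]=[CH2:3].CC[S:2][NH:9]S(=O)(=O)c1ccco1`. As drawn, from left to right, this step is a syn elimination of a sulfilimine over five centres, the nitrogen taking the beta hydrogen, giving an alkene and a sulfenamide.

One of the two ethyl groups carries labels. In it, C3 is the methylene carbon bound to S2, with two hydrogens of its own, and C8 is the methyl carbon, with H8 among its three hydrogens. S2 bears this group, the unlabelled ethyl group and the double bond to N9. N9 bears the sulfonyl group and has no hydrogen in the reactant. The sulfonyl sulfur holds two oxygens and a furan ring, attached through the ring carbon next to the ring oxygen. Two bonds break, H8-C8 and C3-S2, and H8-N9 forms. C8-C3 rises to a double bond, and the labelled ethyl group leaves as ethylene, a separate molecule. In the sulfenamide, S2 now bears the unlabelled ethyl group and a single bond to N9, and N9 now bears the former H8 beside the sulfonyl group.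

In this class one molecule passes through the saddle point; its barriers here are measured from the reactant at its lowest located minimum, at B3LYP-D3(BJ)/def2-SVP, on that level's own geometries and harmonic frequencies, the gas ideal at 1 atm, 298.15 K. A free energy of activation holds more than the electronic barrier: the changes in zero-point energy and thermal enthalpy, and the entropy change times minus the temperature. In electronic energy the barrier is 23.2 kcal/mol, in free energy 19.5 kcal/mol: this step's correction comes to -3.7 kcal/mol. 95 of this class's steps give a median correction of -3.6 kcal/mol; their middle four fifths span -4.2 kcal/mol to -3.1 kcal/mol; the step told here lies inside that range. Taking 3.6 kcal/mol off the electronic barrier of each of these steps gave the one in free energy to within 0.6 kcal/mol in at least four cases in five: the margin to keep. Here: 19.6 kcal/mol with the median correction, 19.5 kcal/mol by the calculation: 0.1 kcal/mol apart, inside the margin. With the geometries unchanged, a better level, ωB97M-V/def2-TZVP, gives this step an electronic barrier of 34.8 kcal/mol.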